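`Fc1ccc([C@@H:5]2[CH2:2][CH:4]=[N:1]2)cc1>>Fc1ccc(/[CH:5]=[N:1]/[CH:4]=[CH2:2])cc1`

`FC(F)(F)O[C@@H:5]1[CH2:2][CH:4]=[N:1]1>>FC(F)(F)O/[CH:5]=[N:1]/[CH:4]=[CH2:2]`

As drawn, from left to right, either reaction is a four-electron ring opening of a 1-azetine.

What stays the same in the 4-fluorophenyl member and the trifluoromethoxy member is the ring and the way it opens. Each reactant is a four-membered ring of three carbon atoms and one nitrogen atom, with one double bond inside the ring. In both members N1 is double-bonded to C4, C4 is joined to the methylene carbon C2, C2 to C5, and C5 back to N1. C2-C5 breaks, and no bond forms. As drawn, C2-C4 rises to a double bond, N1-C5 rises to a double bond, and C4-N1 drops to a single bond. The one group that is changed sits directly on C5, a ring atom that loses its bond to C2. In the 4-fluorophenyl member it is a 4-fluorophenyl ring, attached to C5 through a ring carbon; in the trifluoromethoxy member it is a trifluoromethoxy group, attached to C5 through its oxygen atom. C5 is a stereocentre in each reactant and a doubly bonded carbon in each product. Each product is an open chain, running C5, N1, C4, C2, with its group on C5 and a terminal methylene at C2.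

Every barrier below is an electronic energy at B3LYP-D3(BJ)/def2-SVP; one set of geometries, from the gas phase, serves both media; gaps of 1.0 kcal/mol or less are left uncalled; for either member a barrier is the height above the reactant at its lowest located minimum.

The 4-fluorophenyl member's barrier stands at 25.5 kcal/mol and the trifluoromethoxy member's at 25.5 kcal/mol in the gas phase, alike to the tenth and so too close to call.

The barriers in a conductor-like polarizable continuum model of acetonitrile are 25.9 kcal/mol for the 4-fluorophenyl member and 27.0 kcal/mol for the trifluoromethoxy member, a gap of 1.1 kcal/mol with the 4-fluorophenyl member as the lower.

From the gas phase to the conductor-like model of acetonitrile the 4-fluorophenyl member's barrier moves by +0.4 kcal/mol and the trifluoromethoxy member's by +1.5 kcal/mol; the gap, the trifluoromethoxy member's barrier less the 4-fluorophenyl member's, goes from 0.0 kcal/mol to +1.1 kcal/mol: a move of 1.1 kcal/mol.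

With 399 pairs of 336 reactions of this class counted, a gap moves by 0.4 kcal/mol in the median where a barrier moves by 0.4 kcal/mol (sizes alone), and by 0.9 kcal/mol or less in eight pairs of ten; where the gap is called in the gas phase, in 266 pairs, the order holds in the conductor-like model of acetonitrile in 248, turns in none and is too close to call in 18; this pair is among those counted.

As for a further pair of this class, the gap in the gas phase carries over to the conductor-like model of acetonitrile as it is, within 0.9 kcal/mol in eight cases of ten; against a gap's 0.4 kcal/mol, a barrier's own median move is 0.4 kcal/mol: no more; the 0.9 kcal/mol comes from the spread of the gaps' moves and holds nothing of the error of the continuum model.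

With 1.1 kcal/mol, the move of this pair's gap lies beyond the 0.9 kcal/mol that eight of ten keep; too close to call in the gas phase, the pair's order is called in the conductor-like model of acetonitrile: the 4-fluorophenyl member has the lower barrier.

How often such an estimate holds was counted on some computed cases of the class; for further cases it may hold less often.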